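`C/[C:1](=[N:7]\c1cccc(F)c1)[O:2][c:3]1ccccc1`

C3-O2 has to break and C3-N7 has to form in the reaction `C/[C:1](=[N:7]\c1cccc(F)c1)[O:2][c:3]1ccccc1>>C[C:1]([N:7](c1cccc(F)c1)[c:3]1ccccc1)=[O:2]`.

As drawn, from left to right, this step is a Chapman rearrangement.

The reactant `C/[C:1](=[N:7]\c1cccc(F)c1)[O:2][c:3]1ccccc1` is a phenyl imidate. Its carbon C1 bears a methyl group, a double bond to N7 and a single bond to O2. N7 carries a fluorophenyl ring, with the fluorine meta to N7. O2 links C1 to C3, a carbon of a phenyl ring with no other substituent, and the remaining two neighbours of C3 are ring carbons. The product `C[C:1](=[O:2])[N:7]([c:3]1ccccc1)c1cccc(F)c1` is a diaryl acetamide, an isomer of the reactant, and neither structure carries a formal charge. C3 passes from O2 to N7. O2 and N7 are both bonded to C1 on each side of the reaction, and the two atoms that exchange C3 therefore stand one atom apart. O2-C1 rises to a double bond and C1-N7 drops to a single bond. O2 ends as a carbonyl oxygen with C1 as its one neighbour. N7 ends bonded to three carbons: C1, C3 and the ring carbon of the fluorophenyl group.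

A barrier is counted from the reactant at its lowest located minimum; nothing was optimised in a solvent model: the gas-phase geometries are kept, and the energy in such a model is computed on them as they are; the level is B3LYP-D3(BJ)/def2-SVP throughout, and the kind of energy is electronic. This step's barrier stands at 42.1 kcal/mol in the gas phase and at 41.0 kcal/mol in a conductor-like polarizable continuum model of acetonitrile: the change of medium shifts the barrier by -1.1 kcal/mol. Taking the 151 counted steps of the class together, the shifts centre on a median of -2.1 kcal/mol, with eight of ten inside -3.5 kcal/mol to -1.1 kcal/mol; this step is one of the counted; it lies at the upper edge of that span. If a further step of this class is in question, the barrier in the gas phase less 2.1 kcal/mol serves as the estimate of the one in the conductor-like model of acetonitrile; the margin on that is 1.4 kcal/mol, the span's greatest distance from the median; the margin takes up the spread of the shift: how near a continuum model comes to a real solvent is another matter; at 1.4 kcal/mol the margin is over half of the median's 2.1 kcal/mol: the rule says which way the barrier shifts rather than how far. Carried out on this step, the rule gives 42.1 kcal/mol less 2.1 kcal/mol, that is 40.0 kcal/mol, beside 41.0 kcal/mol computed in the conductor-like model of acetonitrile, so that 1.0 kcal/mol lies between the two, inside the margin; without the 2.1 kcal/mol of the rule the gap is 1.1 kcal/mol.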